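In `CC/[CH:1]=[O+:9]/[BH3-:8]>>CC[CH2:1][O:9][BH2:8]`, which bonds have to be made and which have to be broken? H8-C1 has to be made and B8-H8 has to be broken.

The step drawn here, read from left to right, is a hydride shift from boron to carbon in the Lewis adduct of a borane and a carbonyl compound.

What does the reactant contain? It is one molecule, built from borane and propanal. C1 is the carbonyl carbon: it bears an ethyl group and one hydrogen, and it has a double bond to O9. O9 carries the formal positive charge and has a single bond to B8. B8 carries the formal negative charge and bears three hydrogens, and H8 is one of them.

Between which atoms does H8 travel? It starts on B8 and ends on C1. These two atoms have no bond to each other in the drawn reactant. Both are bonded to O9, which stands between them. No second molecule enters the step, and neither side of the drawing holds a ring.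

What happens to the bonds at O9? C1-O9 drops to a single bond. B8-O9 is drawn as a single bond on both sides of the arrow.

What is new in the product? C1 now bears two hydrogens, the former H8 among them, beside its ethyl group and O9, all by single bonds. B8 now bears two hydrogens and O9. Neither atom carries a formal charge any longer, and the product is a neutral molecule.

Electronic energies in the gas phase, barriers from the reactant at its lowest located minimum; both levels on geometries from B3LYP-D3(BJ)/def2-SVP.

This step's barrier reads 16.8 kcal/mol at B3LYP-D3(BJ)/def2-SVP and 15.4 kcal/mol at B3LYP-D3(BJ)/def2-TZVP, a move by -1.4 kcal/mol.

The 120 steps of its class computed alike show -0.8 kcal/mol in the median for that change, eight of ten between -1.4 kcal/mol and -0.3 kcal/mol: this step lies at the lower edge of that span.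

Add the class's median to a barrier at B3LYP-D3(BJ)/def2-SVP: in eight of ten or more of these steps the sum lay within 0.6 kcal/mol of the barrier at B3LYP-D3(BJ)/def2-TZVP; on a next step of the class allow for as much.

This step's own sum, 16.0 kcal/mol, misses its barrier at B3LYP-D3(BJ)/def2-TZVP by 0.6 kcal/mol: within the allowance; without the median added the miss is 1.4 kcal/mol; this step is one of the 120 steps counted.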